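`C=C[N:2]=[N+:6]=[N-:7].FC[C:5]#[CH:3]>>C=C[n:2]1[n:6][n:7][c:5](CF)[cH:3]1`

`C=CC[N:2]=[N+:6]=[N-:7].FC[C:5]#[CH:3]>>C=CC[n:2]1[n:6][n:7][c:5](CF)[cH:3]1`

The two reactions shown share their class: either one, taken from left to right as drawn, is a 1,3-dipolar cycloaddition of an azide to an alkyne.

A single change separates the two structures: the group on N2 is vinyl in the vinyl member and allyl in the allyl member. On the left-hand side of each reaction stand two molecules: the azide, a chain of N2, N6 and N7 that carries the group on N2, and the alkyne, whose C5 bears a fluoromethyl group and whose C3 bears a hydrogen. On the right-hand side stands one molecule, a triazole whose five-membered ring runs N2, N6, N7, C5, C3. For both members, two bonds form: N2-C3 and N7-C5. No bond between labelled atoms is gone. The triple bond C3-C5 and the double bond N6-N7 of the left-hand side are ring bonds on the right-hand side. The group sits on N2, an atom whose bonds change, on both sides of each reaction. In the vinyl member, the carbon on N2 belongs to the carbon-carbon double bond. In the allyl member, that carbon is a methylene, and the double bond stands next to it, one atom away from N2.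

Reaction energies are ranked with their signs, the more negative being the lower, and not ranked at 1.0 kcal/mol or less apart; for both members the reaction energy is taken between the separate, relaxed molecules of the two sides, right-hand side less left-hand side; gas phase and electronic energy are common to the four reaction energies; the structures of reactants and products were optimised once, at B3LYP-D3(BJ)/def2-SVP, and both levels use them.

Taken at M06-2X/def2-TZVP, the reaction energy is -71.5 kcal/mol in the vinyl member's case and -74.2 kcal/mol in the allyl member's: a difference of 2.7 kcal/mol, and the allyl member lies lower.

At ωB97M-V/def2-TZVP the reaction energy of the vinyl member is -74.4 kcal/mol and that of the allyl member -77.1 kcal/mol, so that the allyl member lies 2.7 kcal/mol lower.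

The difference, the allyl member's reaction energy less the vinyl member's, is what a formal exchange would cost or give: the allyl member's reaction forwards together with the vinyl member's backwards.

Putting ωB97M-V/def2-TZVP in place of M06-2X/def2-TZVP shifts the vinyl member's reaction energy by -2.9 kcal/mol and the allyl member's by -2.9 kcal/mol; the difference is -2.7 kcal/mol both times: unchanged to the tenth.

For 420 pairs from 327 reactions of the class, a reaction energy shifts by 3.4 kcal/mol in the median, a difference by 0.2 kcal/mol (sizes only); eight in ten differences change by 0.4 kcal/mol at most; of 291 pairs with a lower member at M06-2X/def2-TZVP, that member is still the lower at ωB97M-V/def2-TZVP in 268, the other one in none, and the call is too close in 23; this pair is part of that count.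

Given a further pair from this class, the difference at M06-2X/def2-TZVP serves as the estimate at ωB97M-V/def2-TZVP, to within 0.4 kcal/mol eight times out of ten; the ranking is kept in 268 of 291 ranked pairs; the 0.2 kcal/mol of a difference compares with 3.4 kcal/mol for a reaction energy on its own: at least double; the counts compare one setting with the other and give no verdict on either level.

In this pair the difference is the same to the tenth at both settings, within the rule's 0.4 kcal/mol; and the allyl member keeps the lower reaction energy from M06-2X/def2-TZVP to ωB97M-V/def2-TZVP.

How often such an estimate holds was counted on some computed cases of the class; for further cases it may hold less often.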